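On the furan `C[c:6]1o[c:4](C)[cH:3][cH:5]1` a methyl group sits on each of the two ring carbons next to the ring oxygen, C4 and C6. The other two ring carbons, C3 and C5, each carry one hydrogen; C3 is bonded to C4 and C5 to C6. The aldehyde `Fc1cc(F)cc([CH:9]=[O:7])c1` has its carbonyl group in C9 and O7. C9 also carries one hydrogen and a phenyl ring with two fluorine atoms, each meta to C9.

Which bonds must change? The drawn reaction is `C[c:6]1o[c:4](C)[cH:3][cH:5]1.Fc1cc(F)cc([CH:9]=[O:7])c1>>C[C@:6]12O[C@:4](C)([CH:3]=[CH:5]1)[O:7][C@@H:9]2c1cc(F)cc(F)c1`. The furan carbon C6 pairs with the aldehyde carbon C9, and C4 pairs with the aldehyde oxygen O7. Two bonds form, C6-C9 and C4-O7. C9-O7 drops to a single bond, C6-C5 and C3-C4 each drop to a single bond, and C5-C3 rises to a double bond. The furan oxygen stays on C4 and C6 and becomes a bridge between them.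

What separates the two paths? Both make the same two bonds, and at the transition state of each the reacting atoms form a ring of six atoms. They go by different names. The endo path gives `C[C@:4]12[CH:3]=[CH:5][C@:6](C)(O1)[C@@H:9](c1cc(F)cc(F)c1)[O:7]2` and the exo path gives `C[C@:4]12[CH:3]=[CH:5][C@:6](C)(O1)[C@H:9](c1cc(F)cc(F)c1)[O:7]2`. These two products differ in the configuration at C9.

Which of the two should have the lower barrier? The forecaster reasoned that the aryl ring on C9 would be twisted and poorly aligned with the furan on the endo path. That should leave only weak stabilization there. The forecaster argued that the endo aryl ring would press against the folded furan framework and the hydrogens on C3 and C5. It thought that the exo aryl ring would have more room over the oxygen bridge. The forecaster expected that the exo path would have the lower barrier, and it guessed a definite size for the gap.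

Here the level is ωB97M-V/def2-TZVP//B3LYP-D3(BJ)/def2-SVP in the gas phase, energies are told in electronic energy and a barrier is measured from the separated molecules, save where something else is named. As to the two barriers, the blind forecast that the exo path would have the lower barrier does not hold: the barrier in electronic energy above the separated molecules at ωB97M-V/def2-TZVP//B3LYP-D3(BJ)/def2-SVP in the gas phase on the exo path, 19.7 kcal/mol, is higher than that on the endo path, 18.6 kcal/mol. The blind forecast of 1.5 kcal/mol for the gap by which the exo path would lie below the other, both barriers taken in electronic energy above the separated molecules at ωB97M-V/def2-TZVP//B3LYP-D3(BJ)/def2-SVP in the gas phase, came out 2.6 kcal/mol too large.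

Now the fork itself. The endo path is favoured over the exo path, of the paths computed, and the barrier in electronic energy above the separated molecules at ωB97M-V/def2-TZVP//B3LYP-D3(BJ)/def2-SVP in the gas phase of the endo path lies 1.1 kcal/mol below that of the exo path.

How do the two saddle points compare in their geometry? The endo saddle point shows 1.90 Å for C6-C9 and 1.95 Å for C4-O7 at the endo transition state. The exo one comes with 1.94 Å for C6-C9 and 1.92 Å for C4-O7 at the exo transition state. C6-C9 at the endo transition state, 1.90 Å, is shorter than that bond at the exo transition state, 1.94 Å.

How far has each path come at its saddle point? The bond orders are of Wiberg's kind, in the IAO basis, at B3LYP-D3(BJ)/def2-SVP. On that measure, the two paths are about the same in the mean share of their change in bond order that the two forming bonds have made and the synchronicity, all at the transition state. Along the path, the transition state is central in both paths.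

Next come the two products named at the fork. The reaction energy in electronic energy between the separate, relaxed molecules of the two sides at ωB97M-V/def2-TZVP//B3LYP-D3(BJ)/def2-SVP in the gas phase on the exo path, -1.0 kcal/mol, and that on the endo path, -1.1 kcal/mol, are about the same.

A second pair of barriers stands beside the first: the barrier in electronic energy above the separated molecules at B3LYP-D3(BJ)/def2-SVP in the gas phase on the endo path, 18.6 kcal/mol, is lower than that on the exo path, 19.8 kcal/mol.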